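Start with the groups that sit on and next to the reacting atoms in `C[Si:2](C)(C)[CH2:8][C:9](c1cc(F)cc(F)c1)=[O:4]>>C[Si:2](C)(C)[O:4][C:9](c1cc(F)cc(F)c1)=[CH2:8]`. On the left, Si2 carries three methyl groups and one bond to C8. C8 is a methylene carbon with two hydrogens, and it stands between Si2 and C9. What does C9 carry? It is a carbonyl carbon: O4 is doubly bonded to it, C8 is one neighbour, and a phenyl ring with two fluorine atoms is the other. Where are those fluorines? Both stand meta to the ring carbon bonded to C9, and the two ortho positions carry hydrogen. The left-hand molecule, then, is a ketone with a trimethylsilyl group on the carbon next to its carbonyl. O4 carries nothing but its bond to C9.

The step drawn here, read from left to right, is a 1,3-shift of a silyl group from carbon to oxygen.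

Which bonds change? Read them off the labels, one at a time. Si2-O4 forms. Si2-C8 breaks. C8-C9 rises to a double bond. C9-O4 drops to a single bond. You can count that as one bond formed and one broken, while the other two bonds stay in place and change their order.

What do you have on the right? The trimethylsilyl group now sits on O4, and O4 links Si2 to C9. C9 still bears the difluorinated phenyl ring, and C8 is now a methylene end, doubly bonded to C9. The product is a silyl enol ether. Now check what stays as it was. The three methyl groups remain on Si2, the two hydrogens remain on C8, and the ring keeps both its fluorine atoms. Si2 has four bonds on each side of the arrow, and only one of them changes its partner, from C8 to O4. C9 keeps its three neighbours throughout.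

Now you can put the question of this case: how high does the saddle point between these two structures lie, and how far along the path has it come?

Energies are electronic, at B3LYP-D3(BJ)/def2-SVP in the gas phase, counted from the minimum at the reactant end of the path; how far a bond has come means the share made of its change in Wiberg bond order between the path's two ends. 34.2 kcal/mol is the barrier, -7.2 kcal/mol the reaction energy. At the saddle point Si2-O4 measures 1.99 Å (bond order 0.39) and Si2-C8 measures 2.30 Å (bond order 0.36). At the saddle point the two forming and breaking bonds have come 54% of their way on the mean; its class, 56 steps computed alike, has a median of 54%, with eight of ten from 52% to 55%: this step lies at that median. Cut in two at their median reaction energy, -7.7 kcal/mol, these steps stand so: the more downhill half has its saddle points at a median of 54%, the other half at 54%: within a point of each other: in this class the two halves do not part; this step is of the less downhill half. Beside two other classes computed alike, from the most downhill on, each with its median reaction energy and the median of how far the bonds have come at its saddle points: 228 steps of the kind a 1,3-dipolar cycloaddition of a nitrone to an alkyne: -43.2 kcal/mol, 31%; this step's own class, 56 steps: -7.7 kcal/mol, 54%; 209 steps of the kind a [1,5]-sigmatropic shift of a silyl group around a cyclopentadiene ring: +1.8 kcal/mol, 51%. Eight of ten or more of the steps of this step's class keep within 2 points of its median; allow for as much on a next step of the class.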